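`CC(=O)[N-:4]/[N+:3](C)=[N:5]/C.O=[N+]([O-])[CH:1]=[CH2:2]>>CC(=O)[N:4]1[N:3](C)[N:5](C)[C@@H:1]([N+](=O)[O-])[CH2:2]1`

`C/[N:5]=[N+:3](\C)[N-:4]C(=O)C(F)(F)F.O=[N+]([O-])[CH:1]=[CH2:2]>>C[N:5]1[N:3](C)[N:4](C(=O)C(F)(F)F)[CH2:2][C@@H:1]1[N+](=O)[O-]`

The two reactions shown share their class: either one, taken from left to right as drawn, is a 1,3-dipolar cycloaddition of an azimine to an alkene.

The acetyl member has a methyl group on the carbonyl carbon of its acyl group; the trifluoroacetyl member has a trifluoromethyl group on that carbon. That is the single change between the two. Left-hand side, in both: two molecules. One is the azimine, a chain of three nitrogens, N4-N3-N5, with the acyl group on N4 and a methyl group each on N3 and N5. As drawn, N4 carries a negative charge, N3 a positive charge, and N3 and N5 share a double bond. The other molecule is an alkene with a double bond between C1 and C2, a nitro group on C1 and a methylene end at C2. Right-hand side, in both: one molecule, a five-membered ring running N3, N4, C2, C1, N5 and back to N3. Its new bonds are N5-C1 and N4-C2. N5-N3 drops to a single bond, C1-C2 drops to a single bond, and the formal charges on N3 and N4 are gone. The changed group belongs to the acyl substituent on N4, on both sides. N4 is an atom whose bonds change, and the carbonyl carbon is bonded straight to it. The methyl or trifluoromethyl group stands one atom out from there, on that carbonyl carbon, and none of its own bonds change.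

Either member's reaction energy is a difference between the separate, relaxed molecules of the two sides: right-hand side less left-hand side; the four reaction energies are electronic energies, computed for the gas phase; lower means further towards the negative; at 1.0 kcal/mol or less apart, two reaction energies are too close to call; the four numbers rest on the structures optimised at B3LYP-D3(BJ)/def2-SVP.

Taken at B3LYP/def2-SVP, the reaction energy is -40.9 kcal/mol in the acetyl member's case and -37.2 kcal/mol in the trifluoroacetyl member's, so that the acetyl member lies 3.7 kcal/mol lower.

At B3LYP-D3(BJ)/def2-SVP, -49.4 kcal/mol is computed as the reaction energy of the acetyl member, -45.3 kcal/mol as that of the trifluoroacetyl member; the acetyl member's reaction energy is the lower of the two, by 4.1 kcal/mol.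

Subtracting the acetyl member's reaction energy from the trifluoroacetyl member's gives the energy of a formal exchange: the trifluoroacetyl member's reaction forwards, the acetyl member's backwards.

Between B3LYP/def2-SVP and B3LYP-D3(BJ)/def2-SVP the shifts in reaction energy are -8.5 kcal/mol for the acetyl member, -8.1 kcal/mol for the trifluoroacetyl member; that takes the difference from +3.7 kcal/mol to +4.1 kcal/mol: a change of 0.4 kcal/mol.

The count for this class covers 300 pairs built from 222 reactions: the median shift of a reaction energy is 9.4 kcal/mol in size, the median change of a difference 0.5 kcal/mol; eight in ten differences change by 1.1 kcal/mol or less; of 228 pairs with a lower member at B3LYP/def2-SVP, that member is still the lower at B3LYP-D3(BJ)/def2-SVP in 213, the other one in none, and the call is too close in 15; this pair was itself counted for the class.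

For a pair of the class that was not counted, carry the difference at B3LYP/def2-SVP over unchanged; eight times out of ten the difference at B3LYP-D3(BJ)/def2-SVP lies within 1.1 kcal/mol of that; the ranking is kept in 213 of 228 ranked pairs; a difference changes by 0.5 kcal/mol in the median, a reaction energy on its own shifts by 9.4 kcal/mol: at least twice as much; the accuracy of either level is not what these counts test.

Held against that rule, this pair's difference changes by 0.4 kcal/mol, within the rule's 1.1 kcal/mol; at B3LYP/def2-SVP as at B3LYP-D3(BJ)/def2-SVP, the lower reaction energy belongs to the acetyl member.

How often such an estimate holds was counted on some computed cases of the class; for further cases it may hold less often.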